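In `c1ccc(O[C@H]2C[C@@H:7]3[N:9]=[N:5][C@H:2]2[CH:8]=[N:6]3)cc1>>c1ccc(O[C@H]2C[CH:7]=[N:6][CH:8]=[CH:2]2)cc1.[N:5]#[N:9]` the bonds that have to go are C2-N5 and N9-C7, and the drawing shows no bond forming between atoms that were unbonded. These two bonds tie the N5-N9 unit to the bridgeheads C2 and C7, so the pair of nitrogens leaves as one molecule. The phenoxy group stands on a ring carbon that the drawing leaves untouched. Around the breaking bonds the rest rearranges: N5-N9 goes from a double to a triple bond, C2-C8 rises to a double bond, C7-N6 rises to a double bond, and N6-C8 drops to a single bond. The step drawn here, read from left to right, is a retro-Diels-Alder loss of dinitrogen from the bridged adduct of an azine and an alkene or allene.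

What has to be known before anyone trusts a barrier for this step? First, where the structures come from: the saddle point and the minima on both sides were optimised at B3LYP-D3(BJ)/def2-SVP in the gas phase, and every other level here is a single point on those structures. Two questions then stay open. How high is the barrier, and how far does that number differ from level to level? Unless something else is named, barriers are counted from the reactant at its lowest located minimum and given in electronic energy, in the gas phase, at B3LYP-D3(BJ)/def2-SVP.

A careful reader tests each swap of level by itself. First, in electronic energy in the gas phase, the change from B3LYP-D3(BJ)/def2-SVP to B3LYP/6-31G(d)//B3LYP-D3(BJ)/def2-SVP moves the barrier, counted from the reactant at its lowest located minimum, by 0.5 kcal/mol: the two values count as about the same. Second, in electronic energy in the gas phase, the change from B3LYP-D3(BJ)/def2-SVP to B3LYP-D3(BJ)/6-31G(d)//B3LYP-D3(BJ)/def2-SVP moves the barrier, counted from the reactant at its lowest located minimum, by 0.2 kcal/mol: the two values count as about the same. Third, in electronic energy in the gas phase, the change from B3LYP-D3(BJ)/def2-SVP to B3LYP-D3(BJ)/def2-TZVP//B3LYP-D3(BJ)/def2-SVP lowers the barrier, counted from the reactant at its lowest located minimum, by 1.3 kcal/mol. Then a different functional enters: in electronic energy in the gas phase, the change from B3LYP-D3(BJ)/def2-SVP to M06-2X/6-31G(d)//B3LYP-D3(BJ)/def2-SVP raises the barrier, counted from the reactant at its lowest located minimum, by 3.5 kcal/mol. That functional has a second basis set to answer for, and in electronic energy in the gas phase, the change from B3LYP-D3(BJ)/def2-SVP to M06-2X/def2-TZVP//B3LYP-D3(BJ)/def2-SVP raises the barrier, counted from the reactant at its lowest located minimum, by 2.7 kcal/mol.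

Those are only the differences, and a sceptic still wants the barriers themselves, in the same order of levels. Level after level on the same structures (the saddle point and the minima on both sides, from B3LYP-D3(BJ)/def2-SVP), the barrier in electronic energy above the reactant at its lowest located minimum in the gas phase reads 7.7 kcal/mol at B3LYP-D3(BJ)/def2-SVP, 7.2 kcal/mol at B3LYP/6-31G(d), 7.5 kcal/mol at B3LYP-D3(BJ)/6-31G(d), 6.4 kcal/mol at B3LYP-D3(BJ)/def2-TZVP, 11.2 kcal/mol at M06-2X/6-31G(d) and 10.4 kcal/mol at M06-2X/def2-TZVP.

What separates the two ends of the step, once the dinitrogen and the ring product stand apart? The calculation comes to a reaction energy of -30.4 kcal/mol between the separate, relaxed molecules of the two sides, in electronic energy at B3LYP-D3(BJ)/def2-SVP in the gas phase. The first pair of checks brings a reaction energy of -33.3 kcal/mol between the separate, relaxed molecules of the two sides, in electronic energy at B3LYP/6-31G(d)//B3LYP-D3(BJ)/def2-SVP in the gas phase and a reaction energy of -28.3 kcal/mol between the separate, relaxed molecules of the two sides, in electronic energy at B3LYP-D3(BJ)/6-31G(d)//B3LYP-D3(BJ)/def2-SVP in the gas phase. The third check brings a reaction energy of -36.1 kcal/mol between the separate, relaxed molecules of the two sides, in electronic energy at B3LYP-D3(BJ)/def2-TZVP//B3LYP-D3(BJ)/def2-SVP in the gas phase. The remaining two come to a reaction energy of -28.6 kcal/mol between the separate, relaxed molecules of the two sides, in electronic energy at M06-2X/6-31G(d)//B3LYP-D3(BJ)/def2-SVP in the gas phase and a reaction energy of -34.8 kcal/mol between the separate, relaxed molecules of the two sides, in electronic energy at M06-2X/def2-TZVP//B3LYP-D3(BJ)/def2-SVP in the gas phase.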